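The three-nitrogen chain of `C/[N:5]=[N+:3](\C)[N-:4]c1ccc(Br)cc1` has the bromophenyl ring and a formal negative charge on N4, a methyl group and a formal positive charge on N3, and a methyl group on N5, which is double-bonded to N3. In `[CH:2]#[C:7]C(F)(F)F` the triple bond joins C7, which bears the trifluoromethyl group, to C2, which bears a hydrogen. Both ends of the chain, N4 and N5, must bond to the alkyne carbons, and each product is a five-membered ring of N3, N4, N5, C2 and C7. The two paths differ in which nitrogen meets which carbon. Path 1 is `C/[N:5]=[N+:3](\C)[N-:4]c1ccc(Br)cc1.FC(F)(F)[C:7]#[CH:2]>>C[N:5]1[N:3](C)[N:4](c2ccc(Br)cc2)[C:7](C(F)(F)F)=[CH:2]1`, with N5-C2 and N4-C7 as the new bonds. Path 2 is `C/[N:5]=[N+:3](\C)[N-:4]c1ccc(Br)cc1.FC(F)(F)[C:7]#[CH:2]>>C[N:5]1[N:3](C)[N:4](c2ccc(Br)cc2)[CH:2]=[C:7]1C(F)(F)F`, with N5-C7 and N4-C2 as the new bonds. On either path N5-N3 drops to a single bond and C2-C7 drops to a double bond.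

The forecaster reasoned that the anionic N4 would be the nucleophilic end of the chain. It reasoned that the accepting orbital of the electron-poor alkyne would be polarized toward C2. The forecaster thought that the trifluoromethyl group on C7 would stabilize negative character there. That should pair N4 with C2 and N5 with C7 for the best orbital match. Path 2 would have this pairing. The forecaster argued that path 1 would bring the aryl ring on N4 close to the carbon bearing the trifluoromethyl group. Path 2 would place the aryl ring next to the small hydrogen on C2 and would leave the methyl group on N5 to face the trifluoromethyl group. The forecaster judged that both arguments would point the same way. The forecaster expected that path 2 would have the lower barrier, and that the gap would be clear rather than marginal.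

What follows is electronic energy at ωB97M-V/def2-TZVP on geometries from B3LYP-D3(BJ)/def2-SVP in the gas phase wherever nothing else is named, with each barrier counted from the separated molecules. The blind forecast that path 2 would have the lower barrier holds: the barrier in electronic energy above the separated molecules at ωB97M-V/def2-TZVP//B3LYP-D3(BJ)/def2-SVP in the gas phase on path 1, 12.0 kcal/mol, is higher than that on path 2, 10.9 kcal/mol. On the size of the gap, the blind forecast of 2.5 kcal/mol for the gap by which path 2 would lie below the other, both barriers taken in electronic energy above the separated molecules at ωB97M-V/def2-TZVP//B3LYP-D3(BJ)/def2-SVP in the gas phase, came out 1.4 kcal/mol too large, which counts as a hit.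

Next come the transition states, where five reacting atoms form a ring. Bond orders are Wiberg bond orders in the IAO basis, at B3LYP-D3(BJ)/def2-SVP. For path 1 the optimised structure has 1.97 Å for N5-C2 and 2.36 Å for N4-C7 at the transition state of path 1, and on average the two forming bonds stand at 30% of their change in bond order. This geometry comes with a synchronicity of 0.73 at the transition state of path 1. On path 2 the optimised structure has 2.10 Å for N5-C7 and 2.15 Å for N4-C2 at the transition state of path 2, and on average the two forming bonds stand at 32% of their change in bond order. This saddle point carries a synchronicity of 0.99 at the transition state of path 2, and N5-C7 and N4-C2 are about equally far along at the transition state of path 2.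

Returning to the barriers, the barrier in electronic energy above the separated molecules at ωB97M-V/def2-TZVP//B3LYP-D3(BJ)/def2-SVP in the gas phase of path 1 lies 1.1 kcal/mol above that of path 2, and path 2 is favoured over path 1, of the paths computed. What sets the two saddle points apart? Placed side by side, the synchronicity at the transition state of path 2, 0.99, is larger than that at the transition state of path 1, 0.73. As for the progress of the bonds, the mean share of their change in bond order that the two forming bonds have made at the transition state of path 2, 32%, and that at the transition state of path 1, 30%, are about the same. Along the path, the transition state is early in both paths. The products of the two paths are `CN1C=C(C(F)(F)F)N(c2ccc(Br)cc2)N1C` and `CN1C(C(F)(F)F)=CN(c2ccc(Br)cc2)N1C`, and for these the reaction energy in electronic energy between the separate, relaxed molecules of the two sides at ωB97M-V/def2-TZVP//B3LYP-D3(BJ)/def2-SVP in the gas phase on path 2, -63.1 kcal/mol, is lower than that on path 1, -60.5 kcal/mol. A last look goes to the level of the geometries, where the barrier in electronic energy above the separated molecules at B3LYP-D3(BJ)/def2-SVP in the gas phase on path 2, 7.2 kcal/mol, and that on path 1, 7.6 kcal/mol, are about the same.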